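`C=C/[CH:5]=[C:6](OC)\[CH:8]=[CH:9]/[CH3:2]>>C=C[CH2:5]/[C:6](OC)=[CH:8]\[CH:9]=[CH2:2]`

`C=C/[CH:5]=[C:6](CC)\[CH:8]=[CH:9]/[CH3:2]>>C=C[CH2:5]/[C:6](CC)=[CH:8]\[CH:9]=[CH2:2]`

Taken from left to right as drawn, the one reaction is a [1,5]-sigmatropic hydrogen shift and so is the other.

The single change between the two structures is the group on C6: a methoxy group in the methoxy member, an ethyl group in the ethyl member. On the left-hand side of each reaction stands an open carbon chain with double bonds at C6-C5 and C9-C8, a vinyl group on C5, and a methyl group at the other end, whose carbon C2 carries H2. On the right-hand side, C5 is a methylene carbon carrying the former H2, and C2 is a methylene end. The new bond is H2-C5, and H2-C2 is lost. C2-C9 and C8-C6 each rise to a double bond; C9-C8 and C6-C5 each drop to a single bond. On both sides the changed group stands on C6, an atom of two of these bonds, next to C5, with C2 further off.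

One definition serves both members: right-hand side less left-hand side, taken between the reactant and the product, each at its lowest located minimum; two reaction energies within 1.0 kcal/mol of each other are too close to call; otherwise the more negative one is named as the lower; only the level changes; the reaction energies stay electronic and in the gas phase; the same structures, those optimised at B3LYP-D3(BJ)/def2-SVP, are used at both levels.

The reaction energies at M06-2X/def2-TZVP are 2.0 kcal/mol (the methoxy member) and 3.9 kcal/mol (the ethyl member); the two differ by 1.9 kcal/mol, with the methoxy member the lower.

For the reaction energy at ωB97M-V/def2-TZVP the calculation returns 1.3 kcal/mol for the methoxy member and 3.3 kcal/mol for the ethyl member; the two differ by 2.0 kcal/mol, with the methoxy member the lower.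

Subtracting the methoxy member's reaction energy from the ethyl member's gives the energy of a formal exchange: the ethyl member's reaction forwards, the methoxy member's backwards.

The methoxy member's reaction energy shifts by -0.7 kcal/mol between M06-2X/def2-TZVP and ωB97M-V/def2-TZVP; the ethyl member's shifts by -0.6 kcal/mol; that takes the difference from +1.9 kcal/mol to +2.0 kcal/mol: a change of 0.1 kcal/mol.

From 105 reactions of this class 146 pairs were formed and counted: the median shift of a reaction energy is 0.6 kcal/mol in size, the median change of a difference 0.2 kcal/mol; eight in ten differences change by 0.6 kcal/mol or less; a lower member can be named at M06-2X/def2-TZVP in 65 pairs: at ωB97M-V/def2-TZVP the same member is lower in 63, the other in none, and the call is too close in 2; that count includes this pair.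

If the pair is a new one of this class, the difference at M06-2X/def2-TZVP serves as the estimate at ωB97M-V/def2-TZVP, to within 0.6 kcal/mol eight times out of ten; in 63 of the 65 ranked pairs the lower member stays the same; for a single reaction energy the median shift is 0.6 kcal/mol, two times the difference's 0.2 kcal/mol or more; the counts compare one setting with the other and give no verdict on either level.

In this pair the difference changes by 0.1 kcal/mol, within the rule's 0.6 kcal/mol; and the methoxy member keeps the lower reaction energy from M06-2X/def2-TZVP to ωB97M-V/def2-TZVP.

How often such an estimate holds was counted on some computed cases of the class; for further cases it may hold less often.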